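`C/[CH:7]=[C:9](\N)[C:4](C)(O)[CH:6]=O`

Start with the ring, class: four atoms, C4, C6, C7 and C9, make up the ring of reacting atoms at the saddle point. Now look at what you are given, `C/[CH:7]=[C:9](\N)[C:4](C)(O)[CH:6]=O`. C4 is the carbon that bears a methyl group, a hydroxyl group and the aldehyde carbon C6. Next to it stands C9, which bears the amino group and is joined by a double bond to C7, and C7 holds a methyl group and a hydrogen. Where does the aldehyde group end up? Read the product, `C[CH:7]([CH:6]=O)/[C:9](N)=[C:4](/C)O`, and you find it on C7. So the formyl group travels across a chain of three carbons. In bonds, C4-C6 breaks and C6-C7 forms. The double bond has to move as well. C9-C7 drops to a single bond, and C4-C9 rises to a double bond, which leaves the hydroxyl group of C4 on an alkene carbon. You see that the same kinds of bonds stand on both sides of the arrow.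

Two things are open. How high is the climb to this saddle point? And how much does the answer move when you keep the structures and ask another level of theory? Before any energy you need the convention: barriers are counted from the minimum at the reactant end of the path; unless something else is named they are given in electronic energy, in the gas phase, at B3LYP-D3(BJ)/def2-SVP. The saddle point and the minima on both sides were optimised at B3LYP-D3(BJ)/def2-SVP, and every other level is a single point on those structures.

For the climb at the geometry's own level, the calculation gives a barrier of 40.2 kcal/mol in electronic energy above the minimum at the reactant end of the path at B3LYP-D3(BJ)/def2-SVP in the gas phase. Across the step it gives a reaction energy in electronic energy between the minima at the two ends of the path at B3LYP-D3(BJ)/def2-SVP in the gas phase that comes to -1.8 kcal/mol.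

Now turn to the level whose name stands closest to that of the geometry's own. What happens to the climb? According to the calculation, in electronic energy in the gas phase, the change from B3LYP-D3(BJ)/def2-SVP to B3LYP/def2-SVP//B3LYP-D3(BJ)/def2-SVP moves the barrier, counted from the minimum at the reactant end of the path, by 0.0 kcal/mol, which counts as about the same. For the two ends of the path you then get a reaction energy in electronic energy between the minima at the two ends of the path at B3LYP/def2-SVP//B3LYP-D3(BJ)/def2-SVP in the gas phase that comes to -1.5 kcal/mol.

Next comes a level with another functional and another basis set. Here the calculation finds that in electronic energy in the gas phase, the change from B3LYP-D3(BJ)/def2-SVP to M06-2X/def2-TZVP//B3LYP-D3(BJ)/def2-SVP raises the barrier, counted from the minimum at the reactant end of the path, by 1.2 kcal/mol. For the two minima it gives a reaction energy in electronic energy between the minima at the two ends of the path at M06-2X/def2-TZVP//B3LYP-D3(BJ)/def2-SVP in the gas phase that comes to 0.2 kcal/mol.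

One level is left, with the same basis set as the one before. The calculation finds that in electronic energy in the gas phase, the change from B3LYP-D3(BJ)/def2-SVP to ωB97M-V/def2-TZVP//B3LYP-D3(BJ)/def2-SVP moves the barrier, counted from the minimum at the reactant end of the path, by 1.0 kcal/mol, which counts as about the same. The ends of the path come out with a reaction energy in electronic energy between the minima at the two ends of the path at ωB97M-V/def2-TZVP//B3LYP-D3(BJ)/def2-SVP in the gas phase that comes to 0.3 kcal/mol.

Do you want all four climbs side by side for your notes? As the calculation has it, the barrier in electronic energy above the minimum at the reactant end of the path in the gas phase, always with the saddle point and the minima on both sides as optimised at B3LYP-D3(BJ)/def2-SVP, comes to 40.2 kcal/mol at B3LYP-D3(BJ)/def2-SVP, 40.2 kcal/mol at B3LYP/def2-SVP, 41.4 kcal/mol at M06-2X/def2-TZVP and 41.2 kcal/mol at ωB97M-V/def2-TZVP.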